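The starting molecule is `[CH2:3]=[CH:8]/[CH:6]=[CH:9]/COC/[CH:4]=[CH:1]/C(N)=O`, a single chain. At one end a primary amide group sits on C1, and C1 is double-bonded to C4. At the other end stands a butadiene unit that runs from the methylene end C3 through C8 and C6 to C9. A three-atom ether link joins C4 to C9.

Which bonds have to change? C3-C1 forms and C9-C4 forms in the same step. C8-C6 rises to a double bond, while C3-C8, C6-C9 and C4-C1 drop to single bonds. The product `NC(=O)[C@H]1CC=C[C@@H]2COC[C@@H]21` has a six-membered ring fused to a five-membered ring that contains the oxygen.

How high should the climb be? The forecaster reasoned that the amide group would polarise the alkene and ease the reaction with the alkyl-substituted diene. It thought that the link would keep the two ends near each other, but that it would also force some twisting on the way up. To the forecaster, the turning of two pi bonds into two sigma bonds should release much energy, and it expected the new rings and the amide's lost conjugation to take some of that back.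

One convention comes before any number: what follows is electronic energy at ωB97M-V/def2-TZVP on geometries from B3LYP-D3(BJ)/def2-SVP in the gas phase wherever nothing else is named, with each barrier counted from the reactant at its lowest located minimum. For the cis saddle point, with the amide carbonyl group s-cis to the reacting double bond beside it, the calculation finds a barrier in electronic energy above the reactant at its lowest located minimum at ωB97M-V/def2-TZVP//B3LYP-D3(BJ)/def2-SVP in the gas phase that comes to 22.2 kcal/mol. The blind forecast of 23.0 kcal/mol for the barrier in electronic energy above the reactant at its lowest located minimum at ωB97M-V/def2-TZVP//B3LYP-D3(BJ)/def2-SVP in the gas phase lies 0.8 kcal/mol over the calculated value and counts as a hit.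

Across the whole step there is a reaction energy of -40.3 kcal/mol in electronic energy between the separate, relaxed molecules of the two sides at ωB97M-V/def2-TZVP//B3LYP-D3(BJ)/def2-SVP in the gas phase. On this energy, the blind forecast of -40.0 kcal/mol for the reaction energy in electronic energy between the separate, relaxed molecules of the two sides at ωB97M-V/def2-TZVP//B3LYP-D3(BJ)/def2-SVP in the gas phase lies 0.3 kcal/mol over the calculated value and counts as a hit.

What does zero-point energy do to the climb? Going from electronic energy to electronic energy with zero-point energy at B3LYP-D3(BJ)/def2-SVP in the gas phase raises the barrier, counted from the reactant at its lowest located minimum, by 1.2 kcal/mol.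

The enthalpy of activation is the difference in enthalpy between the saddle point and the reactant, thermal energy of motion included. For this step, going from electronic energy to enthalpy at B3LYP-D3(BJ)/def2-SVP in the gas phase moves the barrier, counted from the reactant at its lowest located minimum, by 0.3 kcal/mol, which counts as about the same.

Next comes the free energy: going from electronic energy to free energy (harmonic, 1 atm) at B3LYP-D3(BJ)/def2-SVP in the gas phase raises the barrier, counted from the reactant at its lowest located minimum, by 5.0 kcal/mol. With the low modes treated after Grimme, going from electronic energy to free energy (low modes after Grimme, 1 atm) at B3LYP-D3(BJ)/def2-SVP in the gas phase raises the barrier, counted from the reactant at its lowest located minimum, by 3.7 kcal/mol.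

What remains is the standard state. At the harmonic treatment the same saddle point has a barrier in free energy (harmonic, 1 M) above the reactant at its lowest located minimum at ωB97M-V/def2-TZVP//B3LYP-D3(BJ)/def2-SVP in the gas phase that comes to 27.2 kcal/mol.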